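Start with what the drawings alone allow. One partner is `Br[C:3]#[N+:2][O-:5]`: three atoms in a row, C3, N2 and O5, with a bromine on C3, a formal positive charge on N2 and a formal negative charge on O5. The other is `CC(=O)/[CH:6]=[CH:1]/C(C)C`, an alkene whose two carbons carry different neighbours. C6 sits next to the acetyl group. C1 bears the isopropyl group. The product is `CC(=O)[C@H:6]1[O:5][N:2]=[C:3](Br)[C@@H:1]1C(C)C`, a ring of five atoms in which the bromine still stands on C3, the isopropyl group on C1 and the acetyl group on C6.

What has to happen to get there? Two bonds form: C3-C1 is a new bond between the brominated carbon and the isopropyl-bearing carbon, and O5-C6 is a new bond between the oxygen and the carbon beside the acetyl group. Within the partners, C3-N2 is drawn triple on one side of the arrow and double on the other, and C1-C6 drops to a single bond. At the transition state the reacting atoms form a ring of five atoms, and the acetyl carbonyl group is s-cis to the reacting C1-C6 double bond.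

The drawings stop there, and a sceptic is left with questions. Do the two new bonds close in step, or does one go ahead of the other? Where on the path does the energy reach its top? How high is that top, and does the height depend on the method used to evaluate it?

None of this can be discussed until the conventions are fixed. For what follows, the level is B3LYP-D3(BJ)/def2-SVP in the gas phase and the energies are given in electronic energy, unless something else is named; a barrier is counted from the complex of the two partners. As for how a partly made bond is gauged, bond orders are Wiberg bond orders in the IAO basis.

Now walk the path from the reactant end. The thing to watch is the pair of distances across the gap between the partners, and the energy that goes with them. In the calculation, at 26% of the stretch of the path in which the bonds change the electronic energy at B3LYP-D3(BJ)/def2-SVP in the gas phase is 9.7 kcal/mol above the complex of the two partners, with C3-C1 at 2.24 Å (bond order 0.26), O5-C6 at 2.46 Å (0.15).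

Is that point the top? On the position of the saddle point, the transition state comes at 27% of the stretch of the path in which the bonds change. The height of the climb comes out as a barrier in electronic energy above the complex of the two partners at B3LYP-D3(BJ)/def2-SVP in the gas phase that comes to 9.7 kcal/mol. A single method is a thin basis for a height, and a second evaluation on the same geometry returns a barrier in electronic energy above the complex of the two partners at ωB97M-V/def2-TZVP//B3LYP-D3(BJ)/def2-SVP in the gas phase that comes to 12.9 kcal/mol.

Beyond the saddle point the same two contacts remain the ones to look at, the carbon-carbon one and the oxygen-carbon one, each with its length and its bond order. Further toward the product, at 75% of the stretch of the path in which the bonds change the electronic energy at B3LYP-D3(BJ)/def2-SVP in the gas phase is 15.4 kcal/mol below the complex of the two partners, with C3-C1 at 1.62 Å (bond order 0.90), O5-C6 at 1.95 Å (0.63).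

That leaves the question of sequence, which needs a statement covering the whole path. The computed bond orders settle it: along the path C3-C1 changes before O5-C6.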